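As drawn in `CO[C:4]1=[CH:8][C@H:1]2[O:2][C:3](=O)[C@@H:9]1[C:7](SC)=[C:6]2C>>CO[c:4]1[cH:8][cH:1][c:6](C)[c:7](SC)[cH:9]1.O=[C:3]=[O:2]`, C9 bears one hydrogen and stands between C4, which carries the methoxy group, and C7, which carries the methylthio group. C1 bears one hydrogen as well and is joined to C8, which bears a hydrogen, and to C6, which carries the methyl group. The reactant is a cyclic ester: the carbonyl carbon C3 is bonded to C9 and to the ring oxygen O2, and O2 is bonded to C1, which makes a two-atom link across the carbon ring. Within that carbon ring the drawing has two double bonds, C4-C8 and C7-C6. Two bonds break in this step: C9-C3 and C1-O2. C3 leaves with its carbonyl oxygen and with O2 as carbon dioxide, and O2-C3 rises to a double bond. What is new in the other product is a benzene ring over C1, C8, C4, C9, C7 and C6, in which C9 and C1 are ring carbons bearing one hydrogen each.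

47 reactions that we have computed ourselves make up a card (a summary in numbers, counted over reactions of one class) of this reaction's class: each is, as drawn, a retro-Diels-Alder loss of carbon dioxide from the bicyclic adduct of a 2-pyrone and an alkyne; without exception they start from the adduct of 2-pyrone, or a 2-pyrone with one group at position 3, 4, 5 or 6, and a disubstituted alkyne; their size: 11 to 15 non-hydrogen atoms in all. The setting: electronic energy, ωB97M-V/def2-TZVP//B3LYP-D3(BJ)/def2-SVP, the gas phase; a barrier is measured from the minimum at the reactant end of the path. Half of the card's barriers lie under 19.2 kcal/mol, half over it; the middle eight tenths reach from 16.9 kcal/mol to 21.3 kcal/mol. Tried on its own members, each left out in turn, the median of the others misses the calculated barrier by 1.9 kcal/mol on the mean; 68% of these estimates lie within two kcal/mol. Without this reaction in the count the card's median, its estimate, is 19.3 kcal/mol. The calculation on this reaction itself puts the barrier at 17.2 kcal/mol. Of the card's barriers eight in ten fill a range, and this one lies inside it. At 2.1 kcal/mol too high, the estimate's miss is about as large as the card's mean error of 1.9 kcal/mol. At the saddle point, C9-C3 spans 1.67 Å to 1.81 Å over the card's middle eight tenths, is estimated at 1.74 Å and calculated at 1.67 Å; C1-O2 spans 1.88 Å to 1.96 Å over the card's middle eight tenths, is estimated at 1.93 Å and calculated at 1.95 Å.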